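Question: for the rearrangement `C[S@@:9]([CH2:6][CH:2]=[CH2:1])=[O:8]>>C[S:9][O:8][CH2:1][CH:2]=[CH2:6]`, how does the calculated barrier move when the level of theory is changed on one set of optimised structures?

Answer. The reactant `[CH2:1]=[CH:2][CH2:6][S@:9](C)=[O:8]` carries three groups on S9: a methyl group, the oxygen O8 and the allyl chain, which is attached through the methylene carbon C6. C6 is joined to C2, and C2 is joined by a double bond to the terminal methylene carbon C1. In the product `[CH2:6]=[CH:2][CH2:1][O:8][S:9]C` the chain hangs on O8 through C1, and C6 is now the terminal methylene end. Reading one drawing against the other, C1-O8 forms and C6-S9 breaks. C2-C6 rises to a double bond, C1-C2 drops to a single bond, and S9-O8 drops to a single bond. The methyl group stays on S9 throughout. At the saddle point the reacting atoms C1, C2, C6, S9 and O8 form a ring of five atoms. The saddle point and the minima on both sides were optimised at B3LYP-D3(BJ)/def2-SVP in the gas phase; every other level is a single point on those geometries.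

How high is the climb to this ring, and what does each change of level do to it? One convention comes before any energy: unless something else is named, an energy here is an electronic energy at B3LYP-D3(BJ)/def2-SVP in the gas phase, and a barrier is counted from the reactant at its lowest located minimum.

The shifts are taken with the same functional in another basis set, then with the other two levels. The calculation finds that going from B3LYP-D3(BJ)/def2-SVP to B3LYP-D3(BJ)/def2-TZVP//B3LYP-D3(BJ)/def2-SVP, in electronic energy in the gas phase, raises the barrier, counted from the reactant at its lowest located minimum, by 6.9 kcal/mol. For the next level, going from B3LYP-D3(BJ)/def2-SVP to M06-2X/def2-TZVP//B3LYP-D3(BJ)/def2-SVP, in electronic energy in the gas phase, raises the barrier, counted from the reactant at its lowest located minimum, by 12.2 kcal/mol. For the remaining level, going from B3LYP-D3(BJ)/def2-SVP to PBE0-D3(BJ)/def2-TZVP//B3LYP-D3(BJ)/def2-SVP, in electronic energy in the gas phase, raises the barrier, counted from the reactant at its lowest located minimum, by 10.3 kcal/mol.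

Now the barriers themselves, in the same order of levels: according to the calculation, the barrier in electronic energy above the reactant at its lowest located minimum in the gas phase, always with the saddle point and the minima on both sides as optimised at B3LYP-D3(BJ)/def2-SVP, comes to 13.5 kcal/mol at B3LYP-D3(BJ)/def2-SVP, 20.4 kcal/mol at B3LYP-D3(BJ)/def2-TZVP, 25.8 kcal/mol at M06-2X/def2-TZVP and 23.8 kcal/mol at PBE0-D3(BJ)/def2-TZVP.

What of the energy of the product side against the reactant side? At the geometry's own level the calculation gives a reaction energy of -9.1 kcal/mol in electronic energy between the separate, relaxed molecules of the two sides at B3LYP-D3(BJ)/def2-SVP in the gas phase. Next comes a reaction energy of 3.6 kcal/mol in electronic energy between the separate, relaxed molecules of the two sides at B3LYP-D3(BJ)/def2-TZVP//B3LYP-D3(BJ)/def2-SVP in the gas phase. The third level gives a reaction energy of -0.1 kcal/mol in electronic energy between the separate, relaxed molecules of the two sides at M06-2X/def2-TZVP//B3LYP-D3(BJ)/def2-SVP in the gas phase. The fourth gives a reaction energy of 5.1 kcal/mol in electronic energy between the separate, relaxed molecules of the two sides at PBE0-D3(BJ)/def2-TZVP//B3LYP-D3(BJ)/def2-SVP in the gas phase. Outside that comparison, ωB97M-V/def2-TZVP, which benchmarks usually find more accurate, gives this step a barrier of 26.6 kcal/mol and a reaction energy of +1.9 kcal/mol on the same geometries. By experiment, the equilibrium between an allylic sulfoxide and its sulfenate usually lies on the side of the sulfoxide.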